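I start with `COC(=O)[C:7]1=[CH:5]CC[CH:4]=[CH:9]1`: a six-membered carbon ring bearing an ester group. The ester group sits on C7. C7 is doubly bonded to C5 and singly bonded to C9, and C9 is doubly bonded to C4. Two methylene groups link C4 and C5 on the far side of the ring. So C5 stands right next to the ester carbon, and C9 separates C4 from it. The other molecule, `C=O`, carries only hydrogens on its carbon.

Now I write the step out: `COC(=O)[C:7]1=[CH:5]CC[CH:4]=[CH:9]1.[CH2:1]=[O:2]>>COC(=O)[C:7]1=[CH:9][C@H:4]2CC[C@@H:5]1[O:2][CH2:1]2`.

The step drawn here, read from left to right, is a hetero-Diels-Alder reaction of a diene with a heterodienophile.

Two bonds form: C4-C1 and C5-O2. C1-O2 drops to a single bond. C7-C5 and C4-C9 each drop to a single bond. C9-C7 rises to a double bond. The ester group stays on C7.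

How high should the climb be? The forecaster reasoned that the ring would lock the diene in its reactive arrangement. It reasoned that this would lower the cost of reaching the transition state. It thought that termini held close together would favour the reaction. It expected the ester group on C7 to withdraw electron density from the diene. It reasoned that a poorer diene would raise the barrier.

What should the whole step release? The forecaster reasoned that two pi bonds becoming two sigma bonds would release a lot of energy. It thought that the bridgehead bicycle would give some of that back. It expected the lost diene conjugation to cost something too. It expected a clearly downhill reaction.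

Time for energies. What follows is electronic energy at ωB97M-V/def2-TZVP on geometries from B3LYP-D3(BJ)/def2-SVP in the gas phase wherever nothing else is named, with each barrier counted from the separated molecules.

For this step the calculation finds an 18.8 kcal/mol barrier in electronic energy above the separated molecules at ωB97M-V/def2-TZVP//B3LYP-D3(BJ)/def2-SVP in the gas phase.

The blind forecast of 24.0 kcal/mol for the barrier in electronic energy above the separated molecules at ωB97M-V/def2-TZVP//B3LYP-D3(BJ)/def2-SVP in the gas phase lies 5.2 kcal/mol over the calculated value.

I commit to that bare figure and move through the other kinds of energy. Zero-point energy comes up now. That term yields a 21.6 kcal/mol barrier in electronic energy with zero-point energy above the separated molecules at ωB97M-V/def2-TZVP//B3LYP-D3(BJ)/def2-SVP in the gas phase.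

The enthalpy of activation is the enthalpy difference between the transition state and the reactants, with zero-point and thermal energy counted in. Here I get a 20.3 kcal/mol barrier in enthalpy above the separated molecules at ωB97M-V/def2-TZVP//B3LYP-D3(BJ)/def2-SVP in the gas phase.

Moving to free energy, the calculation arrives at a 33.1 kcal/mol barrier in free energy (harmonic, 1 atm) above the separated molecules at ωB97M-V/def2-TZVP//B3LYP-D3(BJ)/def2-SVP in the gas phase.

Treating the low modes differently leaves a 33.4 kcal/mol barrier in free energy (low modes after Grimme, 1 atm) above the separated molecules at ωB97M-V/def2-TZVP//B3LYP-D3(BJ)/def2-SVP in the gas phase.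

The standard state is my last switch. The harmonic treatment then gives a 31.2 kcal/mol barrier in free energy (harmonic, 1 M) above the separated molecules at ωB97M-V/def2-TZVP//B3LYP-D3(BJ)/def2-SVP in the gas phase.

The Grimme treatment gives a 31.5 kcal/mol barrier in free energy (low modes after Grimme, 1 M) above the separated molecules at ωB97M-V/def2-TZVP//B3LYP-D3(BJ)/def2-SVP in the gas phase.

Where does the step lead? I start from a reaction energy in electronic energy between the minima at the two ends of the path at B3LYP-D3(BJ)/def2-SVP in the gas phase that comes to -17.7 kcal/mol.

Next stands a reaction energy in electronic energy between the minima at the two ends of the path at ωB97M-V/def2-TZVP//B3LYP-D3(BJ)/def2-SVP in the gas phase that comes to -20.7 kcal/mol.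

I finish on a reaction energy in electronic energy between the separate, relaxed molecules of the two sides at ωB97M-V/def2-TZVP//B3LYP-D3(BJ)/def2-SVP in the gas phase that comes to -25.1 kcal/mol.

The blind forecast of -27.0 kcal/mol for the reaction energy in electronic energy between the separate, relaxed molecules of the two sides at ωB97M-V/def2-TZVP//B3LYP-D3(BJ)/def2-SVP in the gas phase lies 1.9 kcal/mol under the calculated value and counts as a hit.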